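Student: When somebody quotes the barrier of this cycloaddition, which number do they mean?

Tutor: Start with the structures. The diene `[CH2:6]=[CH:7][C:4](=[CH2:1])OC` carries a methoxy group on C4, an inner carbon of the four-carbon chain, while its ends C1 and C6 are plain methylene groups. The alkene `N#C/[CH:3]=[CH:5]\C#N` has one cyano group on C3 and one on C5, on the same side of the double bond. In the product `CO[C:4]1=[CH:7][CH2:6][C@@H:3](C#N)[C@@H:5](C#N)[CH2:1]1` the bonds C6-C3 and C1-C5 are new bonds. C6-C7 drops to a single bond, C4-C1 drops to a single bond, C3-C5 drops to a single bond, and C7-C4 rises to a double bond. At the transition state the reacting atoms form a ring of six atoms, and the path treated is the endo one.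

The forecaster reasoned that the methoxy group pushes the diene's highest occupied orbital up and that the two cyano groups pull the alkene's lowest empty orbital down. With a small orbital gap it expected a barrier below that of the unsubstituted parent pair. For the reaction energy the forecaster argued that trading two pi bonds for two sigma bonds should release a great deal of energy, and it thought that the conjugation given up in both partners would trim that release.

Now a convention is needed: what follows is electronic energy at ωB97M-V/def2-TZVP on geometries from B3LYP-D3(BJ)/def2-SVP in the gas phase wherever nothing else is named, with each barrier counted from the separated molecules. For the climb to the saddle point the calculation gives a barrier of 17.1 kcal/mol in electronic energy above the separated molecules at ωB97M-V/def2-TZVP//B3LYP-D3(BJ)/def2-SVP in the gas phase. The blind forecast of 16.0 kcal/mol for the barrier in electronic energy above the separated molecules at ωB97M-V/def2-TZVP//B3LYP-D3(BJ)/def2-SVP in the gas phase came out 1.1 kcal/mol too low, which counts as a hit. The product side comes out with a reaction energy of -49.7 kcal/mol in electronic energy between the separate, relaxed molecules of the two sides at ωB97M-V/def2-TZVP//B3LYP-D3(BJ)/def2-SVP in the gas phase. On that quantity, the blind forecast of -40.0 kcal/mol for the reaction energy in electronic energy between the separate, relaxed molecules of the two sides at ωB97M-V/def2-TZVP//B3LYP-D3(BJ)/def2-SVP in the gas phase came out 9.7 kcal/mol too high.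

The starting point of the count is the next thing to vary. The two partners can meet in a complex, and from there the same saddle point stands at a barrier of 20.3 kcal/mol in electronic energy above the complex of the two partners at ωB97M-V/def2-TZVP//B3LYP-D3(BJ)/def2-SVP in the gas phase. At the geometry's own level, counted from the complex of the two partners the barrier in electronic energy at B3LYP-D3(BJ)/def2-SVP in the gas phase is 4.9 kcal/mol higher than counted from the separated molecules. The depth of the complex is no sharp number here: in a double-zeta basis close partners borrow each other's basis functions, and that lowers both the complex and the transition state by a few kcal/mol against the separated molecules.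

Then comes the level of theory, with every geometry kept. With the saddle point and the minima on both sides kept as optimised at B3LYP-D3(BJ)/def2-SVP, the barrier in electronic energy above the separated molecules in the gas phase comes to 10.4 kcal/mol at B3LYP-D3(BJ)/def2-SVP, 9.3 kcal/mol at B3LYP-D3(BJ)/6-31G(d), 16.2 kcal/mol at ωB97X-D/6-311+G(d,p), 14.4 kcal/mol at ωB97X-D/def2-SVP and 17.1 kcal/mol at ωB97M-V/def2-TZVP. Two of these shifts may be spelled out: set against B3LYP-D3(BJ)/def2-SVP, ωB97X-D/def2-SVP//B3LYP-D3(BJ)/def2-SVP raises the barrier, counted from the separated molecules, by 4.0 kcal/mol, both in electronic energy in the gas phase. With the other basis, set against B3LYP-D3(BJ)/def2-SVP, ωB97X-D/6-311+G(d,p)//B3LYP-D3(BJ)/def2-SVP raises the barrier, counted from the separated molecules, by 5.8 kcal/mol, both in electronic energy in the gas phase.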